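`C/[N:4]=[N+:8](\C)[N-:7]C(=O)C(F)(F)F.FC(F)[C:5]#[CH:2]>>C[N:4]1[N:8](C)[N:7](C(=O)C(F)(F)F)[C:5](C(F)F)=[CH:2]1`

`CC[N-:7]/[N+:8](C)=[N:4]/C.FC(F)[C:5]#[CH:2]>>CC[N:7]1[N:8](C)[N:4](C)[CH:2]=[C:5]1C(F)F`

One class holds both reactions shown: taken from left to right as drawn, either one is a 1,3-dipolar cycloaddition of an azimine to an alkyne.

The single change between the two structures is the group on N7: the trifluoroacetyl member carries a trifluoroacetyl group there, bound through its carbonyl carbon, and the ethyl member carries an ethyl group, bound through its methylene carbon. On the left-hand side of each reaction stand two separate molecules. One is the azimine, an open chain of three nitrogen atoms, N4, N8 and N7, with a methyl group on N4 and another on N8; N8 bears a formal positive charge, N7 bears a formal negative charge, and N4-N8 is a double bond. The other is an alkyne whose triple bond joins C2, which bears a hydrogen, to C5, which bears a difluoromethyl group. On the right-hand side of each reaction stands one molecule, a ring of five atoms in the sequence N4, N8, N7, C5, C2, with no formal charges. The new bonds are N4-C2 and N7-C5, and no bond of the left-hand side is gone. N4-N8 drops to a single bond, and C2-C5 is a double bond on the right-hand side. The varied group stands directly on N7 on both sides of each reaction: on the left at the negatively charged end of the chain, on the right on a ring atom. N7 is itself an atom whose bonds change: it is one end of N7-C5.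

Structures are not part of the comparison: reactants and products are those optimised at B3LYP-D3(BJ)/def2-SVP for both levels; lower means further towards the negative; at 1.0 kcal/mol or less apart, two reaction energies are too close to call; for both members the reaction energy is taken between the separate, relaxed molecules of the two sides, right-hand side less left-hand side; the reaction energies compared are electronic ones, for the gas phase. The reaction energies at B3LYP-D3(BJ)/def2-SVP are -69.6 kcal/mol (the trifluoroacetyl member) and -60.9 kcal/mol (the ethyl member); the two differ by 8.7 kcal/mol, with the trifluoroacetyl member the lower. For the reaction energy at B3LYP-D3(BJ)/def2-TZVP the calculation returns -57.5 kcal/mol for the trifluoroacetyl member and -51.4 kcal/mol for the ethyl member; the two differ by 6.1 kcal/mol, with the trifluoroacetyl member the lower. Run the ethyl member's reaction forwards and the trifluoroacetyl member's backwards, on paper: the energy of that exchange is the ethyl member's reaction energy less the trifluoroacetyl member's. On going from B3LYP-D3(BJ)/def2-SVP to B3LYP-D3(BJ)/def2-TZVP the reaction energy of the trifluoroacetyl member shifts by +12.1 kcal/mol, the one of the ethyl member by +9.5 kcal/mol; the difference was +8.7 kcal/mol and becomes +6.1 kcal/mol: a change of 2.6 kcal/mol. Within the class (570 counted pairs from 377 reactions), the median sizes are 9.5 kcal/mol for the shift of a reaction energy and 1.1 kcal/mol for the change of a difference; in eight pairs out of ten the change stays at 1.8 kcal/mol or less; a lower member is named at B3LYP-D3(BJ)/def2-SVP in 447 pairs; at B3LYP-D3(BJ)/def2-TZVP that member stays lower in 411, gives way in none, and the call is too close in 36; that count includes this pair. If a further pair from the class is to be judged, carry the difference at B3LYP-D3(BJ)/def2-SVP over unchanged; eight times out of ten the difference at B3LYP-D3(BJ)/def2-TZVP lies within 1.8 kcal/mol of that; in 411 of the 447 ranked pairs the lower member stays the same; for a single reaction energy the median shift is 9.5 kcal/mol, two times the difference's 1.1 kcal/mol or more; the 1.8 kcal/mol reflects how the differences scatter, not how accurate either level is. In this pair the difference changes by 2.6 kcal/mol, outside the rule's 1.8 kcal/mol; the trifluoroacetyl member stays the lower member, at B3LYP-D3(BJ)/def2-SVP and at B3LYP-D3(BJ)/def2-TZVP.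

How often such an estimate holds was counted on some computed cases of the class; for further cases it may hold less often.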